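Same in both reactions: a dimethylsilyl group sits on the nitrogen of an N-methyl amide and moves across to the carbonyl oxygen, in one step. The hydrogen member as drawn: `C[N:6]([CH:5]=[O:4])[SiH:9](C)C>>C/[N:6]=[CH:5]/[O:4][SiH:9](C)C`. Si9-O4 forms and Si9-N6 breaks. N6-C5 rises to a double bond and C5-O4 drops to a single bond. The silicon keeps its two methyl groups and its hydrogen, and N6 keeps its methyl group.

The one change is the group on C5: hydrogen in one member, 3-pyridyl in the other, whose reactant is `C[N:6]([C:5](=[O:4])c1cccnc1)[SiH:9](C)C`. The 3-pyridyl group is a six-membered ring holding one nitrogen. C5 is the carbon bonded to both O4 and N6, and it takes on no new neighbour and loses none. The varied group therefore stands next to both atoms that swap the silicon, one bond away from each end of the shift.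

Open questions for later me: what does a group in that spot do to the barrier? What does the transition state look like in each member? Where does the step end?

Barrier convention for these notes: barriers are counted from the reactant at its lowest located minimum; unless something else is named they are given in electronic energy, in the gas phase, at ωB97M-V/def2-TZVP//B3LYP-D3(BJ)/def2-SVP. On to the effect of the group: going from the hydrogen member to the 3-pyridyl member lowers the barrier in electronic energy above the reactant at its lowest located minimum at ωB97M-V/def2-TZVP//B3LYP-D3(BJ)/def2-SVP in the gas phase by 4.7 kcal/mol, from 17.6 kcal/mol to 12.9 kcal/mol.

Now the two transition states, with one more convention: by bond order is meant the Wiberg bond order in the IAO basis, by charge the IAO charge, at B3LYP-D3(BJ)/def2-SVP. The varied group shares C5 with both reacting ends. Next to ask about is Si9-O4, the new bond on the oxygen side, then Si9-N6 on the nitrogen side, then the charges on the silicon and on N6. In the calculation, the two members are about the same in the Si9-O4 distance, the Si9-N6 distance, the charge on Si9 and the charge on N6, all at the transition state. As for position along the path, the transition state is central in both members.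

Oxygen is still open: the computed structures carry a charge of -0.51 e on O4 at the transition state of the hydrogen member and a charge of -0.53 e on O4 at the transition state of the 3-pyridyl member.

And where does the step end? Here the reaction energy in electronic energy between the separate, relaxed molecules of the two sides at ωB97M-V/def2-TZVP//B3LYP-D3(BJ)/def2-SVP in the gas phase for the hydrogen member, 2.5 kcal/mol, and that for the 3-pyridyl member, 1.9 kcal/mol, are about the same.

One last look at the two barriers: the barrier in electronic energy above the reactant at its lowest located minimum at B3LYP-D3(BJ)/def2-SVP in the gas phase for the hydrogen member, 20.0 kcal/mol, is higher than that for the 3-pyridyl member, 14.5 kcal/mol.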